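Student: Given `C(=C)c1ccc(C(=O)c2c(-n3c(c(Cl)cc3C(=O)c3ccc([c:6]c3OC[CH:4]=[CH2:5])C=C)Cl)c(Cl)c(Cl)[nH]2)c(c1)O>>c1(ccc(C(=O)c2[nH]c(Cl)c(c2-n2c(C(c3c4[c:6]([CH2:5][CH:4]CO4)c(cc3)C=C)=O)cc(Cl)c2Cl)Cl)c(O)c1)C=C`, what does the transition state look like, and how large is the barrier?

Tutor: Begin with the drawn structures. C6 is the radical carbon of an aryl ring. Its two ring neighbours carry the allyloxy oxygen and a vinyl group. The allyl chain runs from that oxygen through a methylene to C4, and C4 is double-bonded to the terminal methylene C5. Comparing the two sides, C5-C6 forms and C5-C4 falls to a single bond, and the radical sits on C4 in the product. As drawn, the step is a six-membered ring closure by an aryl radical onto an allyl group.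

The forecaster reasoned that an aryl radical adding to a terminal alkene trades a weak pi bond for a strong bond to an aryl carbon, so the addition should be intrinsically easy. It reasoned that the short tether would force the chain to twist, at some cost in energy. The closure should be easy overall, the forecaster concluded. It expected an early transition state with a long forming bond, given the large energy release. The ring constraint should hold that distance in place.

Now the geometry. The double bond of the reactant shows a C5-C4 distance of 1.32 Å in the path's first minimum. The optimised saddle point has C5-C6 of length 2.35 Å at the transition state and a C5-C4 distance of 1.34 Å in the transition state. The guess of 2.30 Å for C5-C6 came out 0.05 Å too short. The product has C5-C6 measuring 1.51 Å at the path's product end and a C5-C4 distance of 1.49 Å at the end of the path.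

What is the barrier? The zero is the minimum on the reactant side, in gas-phase electronic energy. The origin of both energies and geometries is a neural network potential named OrbMol v2. The climb comes out as a 4.1 kcal/mol barrier. The blind guess of 8.0 kcal/mol for the barrier turned out 3.9 kcal/mol too high. For the step as a whole, the computation gives a reaction energy of -39.1 kcal/mol, between the minima at either end. One initial conformer underlies the barrier. The potential approximates ωB97M-V/def2-TZVPD.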